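Look at what sits on and next to the reacting atoms in this reaction: `O=[C:9]1[CH:8]=[CH:6][C@@:5]1(F)c1ccco1>>O=[C:9]=[CH:8]/[CH:6]=[C:5](/F)c1ccco1`. The step drawn here, read from left to right, is an electrocyclic ring opening of a cyclobutenone to a vinylketene.

Start at C5. What do you see on it? Fluorine and a furan ring, the furan joined through the carbon next to its ring oxygen. Add C6 and C9, and you have four different neighbours, so C5 is a stereocentre, and the drawing gives its configuration. What stands next to it? On one side C9, the carbonyl carbon, with its double bond to oxygen. On the other side C6, which bears one hydrogen and is double-bonded to C8, which also bears one hydrogen. C8 is joined to C9. Those four carbons, C5, C6, C8 and C9, make up the four-membered ring of the reactant.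

Which bond breaks? C9-C5, the one bond between the carbonyl carbon and the carbon with the fluorine. What happens to the other three ring bonds? C9-C8 rises to a double bond, C6-C5 rises to a double bond, and C8-C6 drops to a single bond. No bond of the furan ring changes. The product is an open chain: C9 bears its oxygen and C8 by two double bonds, and C5, no longer a stereocentre, bears fluorine and the furan ring, with fluorine trans to C8 across the new double bond.

Both barriers count from the minimum at the reactant end of the path, at B3LYP-D3(BJ)/def2-SVP in the gas phase, with geometries and harmonic frequencies of that level; in this class one molecule passes through the saddle point. Vibrations keep half a quantum each even at absolute zero: the zero-point energy; its change on the way to the saddle point goes into the barrier. This reaction's barrier: 21.3 kcal/mol in electronic energy, 19.6 kcal/mol with zero-point energy; the correction is -1.7 kcal/mol. 96 reactions of the class are counted: their median correction is -1.6 kcal/mol, and four of five run from -1.8 kcal/mol to -1.4 kcal/mol. What to try on a further reaction of the class: take off 1.6 kcal/mol, allow a margin of 0.2 kcal/mol; at least four cases in five stayed inside that. Here: 21.3 kcal/mol less 1.6 kcal/mol leaves 19.7 kcal/mol, against 19.6 kcal/mol computed: 0.1 kcal/mol apart, inside the margin.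

How often such an estimate holds was counted on some computed cases of the class; for further cases it may hold less often.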